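Two small molecules go into this reaction, and it pays to start with what each one carries. The azide `N#CC[N:5]=[N+:4]=[N-:3]` has a row of three nitrogens, N5, N4 and N3. N5 at one end holds a cyanomethyl group, N4 stands in the middle, and N3 at the other end carries nothing at all. The alkene `[CH2:2]=[C:8](C)C#N` has two carbons in its double bond. C8 holds a methyl group and a cyano group, while C2 is a bare methylene end. So each partner has one dressed end and one bare end, and the whole question here is which end meets which.

Two new bonds must form between the partners, joining the two ends of the nitrogen row to the two alkene carbons. That closes a five-membered ring, and there are two ways to line the partners up for it. On the substituted carbon at substituted nitrogen path, N5-C8 forms and N3-C2 forms, and the product is `C[C@@:8]1(C#N)[CH2:2][N:3]=[N:4][N:5]1CC#N`. The two substituted atoms end up as neighbours in that ring. On the substituted carbon at terminal nitrogen path, N5-C2 forms and N3-C8 forms, and the product is `C[C@@:8]1(C#N)[CH2:2][N:5](CC#N)[N:4]=[N:3]1`. In that ring the cyanomethyl group on N5 stands next to the methylene C2, and the carbon with the methyl and cyano groups is bonded to N3. On either path C8-C2 drops to a single bond, and N5-N4 drops to a single bond.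

Someone with only these drawings could still take a position. The forecaster reasoned, mistakenly, that the filled orbital of the azide would have its largest lobe on N3, though in an azide that lobe lies on the substituted nitrogen, here N5. The forecaster thought that the cyano group would make C2 the electrophilic site of the alkene, with the largest lobe of the empty orbital there. On the forecaster's picture of the azide, matching those two lobes should join N3 to C2, and that should leave N5 to meet C8. Bringing the two substituted centres together in one bond should work against that pairing, and the forecaster expected that this would eat into the advantage. The forecaster expected that the substituted carbon at substituted nitrogen path would have the lower barrier.

What follows is electronic energy at ωB97M-V/def2-TZVP on geometries from B3LYP-D3(BJ)/def2-SVP in the gas phase wherever nothing else is named, with each barrier counted from the separated molecules. The blind forecast that the substituted carbon at substituted nitrogen path would have the lower barrier does not hold: the barrier in electronic energy above the separated molecules at ωB97M-V/def2-TZVP//B3LYP-D3(BJ)/def2-SVP in the gas phase on the substituted carbon at substituted nitrogen path, 19.2 kcal/mol, and that on the substituted carbon at terminal nitrogen path, 18.6 kcal/mol, are about the same.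

Now for the two saddle points themselves. In each transition state the reacting atoms form a ring of five atoms. Before going on to the atoms, a word on terms: charges are IAO charges and bond orders are Wiberg bond orders in the IAO basis, at B3LYP-D3(BJ)/def2-SVP. The transition state is early in both paths. The two paths are about the same in the mean share of their change in bond order that the two forming bonds have made and the charge on N5, all at the transition state. Turning to the gap in the barriers, the barrier in electronic energy above the separated molecules at ωB97M-V/def2-TZVP//B3LYP-D3(BJ)/def2-SVP in the gas phase of the substituted carbon at terminal nitrogen path and that of the substituted carbon at substituted nitrogen path lie 0.6 kcal/mol apart, which counts as about the same. The substituted carbon at terminal nitrogen path and the substituted carbon at substituted nitrogen path lie too close to name a winner.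

What differs between the two saddle points sits in a few places. Take the ring closure as a whole: the synchronicity at the transition state of the substituted carbon at substituted nitrogen path, 0.83, is smaller than that at the transition state of the substituted carbon at terminal nitrogen path, 0.89. Then there is the bare end of the azide, where the charge on N3 at the transition state of the substituted carbon at terminal nitrogen path, -0.11 e, is more positive than that at the transition state of the substituted carbon at substituted nitrogen path, -0.14 e. The alkene carbons come next, with -0.26 e on C2 at the transition state of the substituted carbon at substituted nitrogen path and 0.01 e on C8. Across the way, the same two carbons carry -0.22 e on C2 at the transition state of the substituted carbon at terminal nitrogen path and -0.04 e on C8.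

Moving on to the two ring products, the reaction energy in electronic energy between the separate, relaxed molecules of the two sides at ωB97M-V/def2-TZVP//B3LYP-D3(BJ)/def2-SVP in the gas phase on the substituted carbon at substituted nitrogen path, -28.2 kcal/mol, and that on the substituted carbon at terminal nitrogen path, -28.6 kcal/mol, are about the same. One more pair of barriers remains, and the barrier in electronic energy above the separated molecules at B3LYP-D3(BJ)/def2-SVP in the gas phase on the substituted carbon at substituted nitrogen path, 12.5 kcal/mol, and that on the substituted carbon at terminal nitrogen path, 12.7 kcal/mol, are about the same.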